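`CO[C:8]1=[CH:6][C@H:2]2[O:7][C:9](=O)[C@@H:3]1[C:10](OC)=[C:5]2C>>CO[c:8]1[cH:6][cH:2][c:5](C)[c:10](OC)[cH:3]1.O=[C:9]=[O:7]`

`CO[C:8]1=[CH:6][C@H:2]2[O:7][C:9](=O)[C@@H:3]1[C:10](Br)=[C:5]2C>>CO[c:8]1[cH:6][cH:2][c:5](C)[c:10](Br)[cH:3]1.O=[C:9]=[O:7]`

Read from left to right, both reactions drawn here are of one class: each is a retro-Diels-Alder loss of carbon dioxide from the bicyclic adduct of a 2-pyrone and an alkyne.

The methoxy member and the bromo member differ at a single atom: C10 carries a methoxy group in the methoxy member and a bromo group in the bromo member. Every other atom of the two reactants is the same. In each reactant, C2 and C3 are the bridgeheads. They are linked through C6 and C8, which share a double bond and where C8 bears a methoxy group; through C5 and C10, which share a double bond and where C5 bears a methyl group; and through O7 and C9, where C9 also bears a carbonyl oxygen. In both members, C3-C9 and C2-O7 break, and no bond forms between atoms that were previously unconnected. C10 neither gains nor loses a bond to another atom as drawn. It is bonded directly to C3, an atom that loses a bond, which places the varied group next to a reacting atom. The products are carbon dioxide, made up of O7, C9 and the carbonyl oxygen, and a benzene ring built from C2, C3, C5, C6, C8 and C10, which keeps the methyl group on C5, the methoxy group on C8 and the varied group on C10.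

One set of geometries, from the gas phase, serves both media; electronic energy and the level B3LYP-D3(BJ)/def2-SVP apply to every barrier here; gaps of 1.0 kcal/mol or less are left uncalled; both members' barriers are counted from the reactant at its lowest located minimum.

In the gas phase, the methoxy member has a barrier of 9.8 kcal/mol and the bromo member one of 13.7 kcal/mol; between the two lies a gap of 3.9 kcal/mol, the methoxy member being the lower.

The methoxy member's barrier stands at 7.9 kcal/mol and the bromo member's at 11.3 kcal/mol in a conductor-like polarizable continuum model of acetonitrile; the gap is 3.4 kcal/mol, and the lower barrier is the methoxy member's.

Between the gas phase and the conductor-like model of acetonitrile the two barriers move by -1.9 kcal/mol (the methoxy member) and -2.4 kcal/mol (the bromo member); taken as the bromo member's barrier less the methoxy member's, the gap is +3.9 kcal/mol in the gas phase and +3.4 kcal/mol in the conductor-like model of acetonitrile, a move of 0.5 kcal/mol.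

With 329 pairs of 247 reactions of this class counted, barriers move by 1.0 kcal/mol in the median, gaps by 0.4 kcal/mol, each taken without its sign; in eight of ten pairs the gap moves by 0.7 kcal/mol at most; of the 129 pairs with a called gap in the gas phase the order is the same in the conductor-like model of acetonitrile for 109, the other way round for none and too close to call for 20; this pair is one of those counted.

Where a further pair of the class comes in, the gap in the conductor-like model of acetonitrile is estimated as the gap in the gas phase, plus or minus 0.7 kcal/mol in eight cases of ten; a single barrier is another matter: its median move, 1.0 kcal/mol, is at least twice the gap's, 0.4 kcal/mol; these numbers are on the change of medium alone, not on how true the continuum model is.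

This pair's gap moves by 0.5 kcal/mol, within the allowance of 0.7 kcal/mol; and the order stands: the lower barrier is the methoxy member's in the gas phase and in the conductor-like model of acetonitrile.

How often such an estimate holds was counted on some computed cases of the class; for further cases it may hold less often.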